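`[CH:3]#[N+:1][CH2-:6].C/[CH:5]=[N:7]/c1ccccc1`

Which of the bonds C3-C5, C6-N7 and C5-N7 have to be made and which broken in `[CH:3]#[N+:1][CH2-:6].C/[CH:5]=[N:7]/c1ccccc1>>C[C@H:5]1[CH:3]=[N:1][CH2:6][N:7]1c1ccccc1`?

As drawn, from left to right, this step is a 1,3-dipolar cycloaddition of a nitrile ylide to an imine.

The answer: two bonds form, C3-C5 and C6-N7, and C5-N7 drops to a single bond; no two atoms bonded on the left are parted on the right. The nitrile ylide `[CH:3]#[N+:1][CH2-:6]` is a chain of three heavy atoms with N1 at its centre, C3 and C6 at its ends. N1 carries a formal positive charge and C6 a formal negative charge. C3 bears one hydrogen and C6 bears two. The imine `C/[CH:5]=[N:7]/c1ccccc1` has its double bond between C5 and N7. C5 bears a methyl group and one hydrogen, and N7 bears a phenyl group. On the right stands one molecule, `C[C@H:5]1[CH:3]=[N:1][CH2:6][N:7]1c1ccccc1`, a five-membered ring with two nitrogen atoms in it. Both formal charges are gone from the drawing of this product, and the triple bond of the ylide stands there as a carbon-nitrogen double bond. C5 is a stereocentre in the product, drawn as one configuration.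

The two reaction energies told here are taken between the separate, relaxed molecules of the two sides, as the product side's energy less the reactant side's; everything here is at B3LYP-D3(BJ)/def2-SVP in the gas phase, the geometries and harmonic frequencies too; the class is one in which two molecules become one; free energies are for ideal gases at 298.15 K, each species at 1 atm. This step has an electronic reaction energy of -64.1 kcal/mol; in free energy it stands at -44.4 kcal/mol: a correction of +19.7 kcal/mol. By itself the entropy term is +14.6 kcal/mol: of two molecules' translation and rotation only one molecule's is left in the product; zero-point energy and thermal enthalpy make up the other +5.1 kcal/mol of the correction. Taking every class together, over 22,021 computed steps in which two molecules become one, none larger than 28 non-hydrogen atoms, the median correction is +18.1 kcal/mol, four in five from +16.1 kcal/mol to +19.7 kcal/mol; where no class is known, add 18.1 kcal/mol to the electronic reaction energy and keep a margin of 2.0 kcal/mol. The margin is too narrow for some kinds of joining, though, whose correction is only about 15 kcal/mol. For the 45 steps counted in this class alone the correction has a median of +19.3 kcal/mol and spans +18.7 kcal/mol to +20.1 kcal/mol in four cases of five; this step's own correction lies inside that range. Knowing the class sharpens the estimate: add 19.3 kcal/mol to the electronic reaction energy of a further step to reach the one in free energy, margin 0.8 kcal/mol (how far that range reaches from its median); both margins are on the correction between the two kinds of energy, neither on the level's own error. This step by the coarser rule: -46.0 kcal/mol, against -44.4 kcal/mol from the calculation, a gap of 1.6 kcal/mol, inside that rule's margin of 2.0 kcal/mol. By the class's rule the estimate is -64.1 kcal/mol plus 19.3 kcal/mol, or -44.8 kcal/mol: a gap of 0.4 kcal/mol to the computed -44.4 kcal/mol, inside that rule's margin of 0.8 kcal/mol; the nearer estimate is the class's.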